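Start with the groups on and next to the atoms that react: `COC(OC)[N+:3](=[CH2:4])[CH-:9]/[CH:1]=[CH:7]/C>>COC(OC)[N:3]1[CH2:4][C@H:7](C)[CH:1]=[CH:9]1`. N3 carries the formal positive charge and a carbon with two methoxy groups on it. N3 is joined by a double bond to C4, a methylene end, and by a single bond to C9, which carries the formal negative charge. Beyond C9 stands C1, double-bonded to C7, and C7 carries a methyl group. The chain of atoms runs C4, N3, C9, C1, C7, and its two ends are the atoms that meet.

The step drawn here, read from left to right, is a 1,5-electrocyclisation of a C-vinyl azomethine ylide.

The product is a five-membered ring with one nitrogen in it, and it carries no formal charges. C4-C7 forms. C1-C7 drops to a single bond, C9-C1 rises to a double bond, and N3-C4 drops to a single bond.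

How high is the saddle point between these two structures? The setting, unless another is named: electronic energy, ωB97M-V/def2-TZVP//B3LYP-D3(BJ)/def2-SVP, the gas phase, with a barrier measured from the reactant at its lowest located minimum. The calculation finds a 6.9 kcal/mol barrier above the reactant at its lowest located minimum, in electronic energy at ωB97M-V/def2-TZVP//B3LYP-D3(BJ)/def2-SVP in the gas phase.

From where is that climb counted? This step has one reacting molecule, so there is no pair of partners to pull apart. The minimum at the reactant end of the path is a starting point of its own. Counted from it, the climb comes out as a 6.9 kcal/mol barrier above the minimum at the reactant end of the path, in electronic energy at ωB97M-V/def2-TZVP//B3LYP-D3(BJ)/def2-SVP in the gas phase.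

What becomes of the number when the structures stay and the level changes? Keeping the structures of the saddle point and of the minima on both sides as B3LYP-D3(BJ)/def2-SVP gave them, the barrier in electronic energy above the reactant at its lowest located minimum in the gas phase is 8.4 kcal/mol at B3LYP-D3(BJ)/def2-SVP, 8.3 kcal/mol at B3LYP/6-31G(d), 7.0 kcal/mol at B3LYP-D3(BJ)/6-31G(d), 8.5 kcal/mol at M06-2X/def2-TZVP and 6.9 kcal/mol at ωB97M-V/def2-TZVP.

How far does each of these stand from the level that made the geometries? Take the three comparisons in turn. With B3LYP-D3(BJ)/def2-SVP as the reference, B3LYP/6-31G(d)//B3LYP-D3(BJ)/def2-SVP moves the barrier, counted from the reactant at its lowest located minimum, by no more than 0.1 kcal/mol, in electronic energy in the gas phase: the two values count as about the same. Next, with B3LYP-D3(BJ)/def2-SVP as the reference, B3LYP-D3(BJ)/6-31G(d)//B3LYP-D3(BJ)/def2-SVP gives a barrier, counted from the reactant at its lowest located minimum, that is 1.4 kcal/mol lower, in electronic energy in the gas phase. Then, with B3LYP-D3(BJ)/def2-SVP as the reference, M06-2X/def2-TZVP//B3LYP-D3(BJ)/def2-SVP moves the barrier, counted from the reactant at its lowest located minimum, by no more than 0.1 kcal/mol, in electronic energy in the gas phase: the two values count as about the same.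

Where does the step lead? The ring closure has a reaction energy that comes to -40.2 kcal/mol between the minima at the two ends of the path, in electronic energy at B3LYP-D3(BJ)/def2-SVP in the gas phase. It also has a reaction energy that comes to -48.4 kcal/mol between the minima at the two ends of the path, in electronic energy at ωB97M-V/def2-TZVP//B3LYP-D3(BJ)/def2-SVP in the gas phase.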